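The ring of atoms in which the bonds change, six of them at the saddle point, is supplied by two molecules: `N#C[C:5]([CH:1]=[CH2:9])=[CH2:8].c1csc([CH:7]=[O:2])c1>>N#C[C:5]1=[CH:1][CH2:9][O:2][C@H:7](c2cccs2)[CH2:8]1`. The step drawn here, read from left to right, is a hetero-Diels-Alder reaction of a diene with a heterodienophile. The diene is `[CH2:9]=[CH:1][C:5](=[CH2:8])C#N`, a chain of four carbons in the order C8, C5, C1, C9, with double bonds joining C8 to C5 and C1 to C9. The cyano group stands on C5, C1 bears a hydrogen, and C8 and C9 are methylene ends. The heterodienophile is `[O:2]=[CH:7]c1cccs1`, whose aldehyde group holds the double bond between C7 and O2. C7 bears a hydrogen and a thiophene ring, attached through the ring carbon next to sulfur. The new bonds are C8-C7 and C9-O2. The bonds C7-O2, C8-C5 and C1-C9 each drop to a single bond, and C5-C1 rises to a double bond. The product `N#C[C:5]1=[CH:1][CH2:9][O:2][C@H:7](c2cccs2)[CH2:8]1` holds a new six-membered ring with O2 as its one oxygen; C7, now a stereocentre, bears the thiophene ring, a hydrogen, O2 and C8, and C5 bears the cyano group on the new double bond to C1.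

The two barriers told here count from the separated molecules; in this class two molecules meet at the saddle point; all at B3LYP-D3(BJ)/def2-SVP in the gas phase, the geometries and harmonic frequencies too. The energy that vibrations keep at absolute zero, the zero-point energy, differs between starting point and saddle point: that difference is added to the electronic barrier. The electronic barrier of this step, 22.5 kcal/mol, becomes 24.0 kcal/mol with zero-point energy: the correction amounts to +1.5 kcal/mol. Over 630 counted steps of the class: a median correction of +2.0 kcal/mol, +1.4 kcal/mol to +2.5 kcal/mol for four in five; this step's correction lies inside that range. For a further step of the class: its electronic barrier plus 2.0 kcal/mol, margin 0.6 kcal/mol: enough in at least four of five counted steps. Applied here the rule yields 24.5 kcal/mol, the calculation 24.0 kcal/mol; that leaves 0.5 kcal/mol, which is inside the margin. The path computed for this step runs through the exo saddle point, though the endo one is lower in energy.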